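The bonds to make and break come straight from the drawing, `O=[N+]([O-])[c:4]1nc[cH:3][n:8][n:5]1.CC(C)(c1ncco1)[C:6]#[CH:2]>>CC(C)(c1ncco1)[c:6]1[cH:3]cn[c:4]([N+](=O)[O-])[cH:2]1.[N:8]#[N:5]`: C4-C2 and C3-C6 form, C4-N5 and N8-C3 break. As drawn, from left to right, this step is a Diels-Alder reaction of a triazine or pyridazine with an alkyne in which dinitrogen leaves in the same kinetic step. From the saddle point the path followed at this level leads down to the aromatic ring and dinitrogen and passes the bicyclic adduct's geometry without stopping at a minimum. The triazine `O=[N+]([O-])[c:4]1nc[cH:3][n:8][n:5]1` is a six-membered ring of three nitrogens and three carbons, with N5 and N8 as neighbours. C4 is bonded to N5 and to the third ring nitrogen, and it carries the nitro group. C3 is bonded to N8 and to the remaining ring carbon, and it carries a hydrogen. C3 and C4 stand across the ring from each other, with N5 and N8 between them along one side and the other two ring atoms along the other. The alkyne `[CH:2]#[C:6]C(C)(C)c1ncco1` is terminal: C2 is its end carbon and carries a hydrogen. C6 carries a quaternary carbon with two methyl groups and an oxazole ring, attached through the oxazole carbon that lies between that ring's nitrogen and oxygen. C2 and C6 bridge C4 and C3, with C2 on the nitro-bearing C4. New in `CC(C)([c:6]1[cH:3]cn[c:4]([N+](=O)[O-])[cH:2]1)c1ncco1` is a six-membered ring with a single nitrogen, a pyridine: C4 bears the nitro group, C6 the quaternary carbon, and C2 and C3 a hydrogen each. N5 and N8 leave as `N#N`. On geometries from B3LYP-D3(BJ)/def2-SVP throughout: electronic energies in the gas phase, with barriers from the separated molecules. This step's barrier reads 12.5 kcal/mol at B3LYP-D3(BJ)/def2-SVP and 17.1 kcal/mol at ωB97M-V/def2-TZVP, a move by +4.6 kcal/mol. The median move among 296 steps of its class computed alike is +4.1 kcal/mol; between +3.0 kcal/mol and +6.4 kcal/mol fall eight of ten moves: this step lies inside that span. For a next step computed alike expect the barrier at ωB97M-V/def2-TZVP within 2.3 kcal/mol of its barrier at B3LYP-D3(BJ)/def2-SVP plus the class's median: it held in eight of ten or more of these steps. With nothing added this step's barriers at B3LYP-D3(BJ)/def2-SVP and at ωB97M-V/def2-TZVP lie 4.6 kcal/mol apart; adding the median gives 16.6 kcal/mol and leaves 0.5 kcal/mol: within the allowance. This step is not among the 296 steps counted.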